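`N#C[C:4]#[N+:2][O-:3].CC(=O)C1=CC(=O)[CH:1]=[CH:7]C1=O`

Two bonds have to be made here, C4-C1 and O3-C7, and you can read them straight off the drawing: `N#C[C:4]#[N+:2][O-:3].CC(=O)C1=CC(=O)[CH:1]=[CH:7]C1=O>>CC(=O)C1=CC(=O)[C@H:1]2[C:4](C#N)=[N:2][O:3][C@H:7]2C1=O`. The step drawn here, read from left to right, is a 1,3-dipolar cycloaddition of a nitrile oxide to an alkene.

Let us go through what you see on each side of the arrow. On the left stands a short chain: a cyano group on C4, C4 joined to N2 by a triple bond, and N2 joined to O3. N2 carries a formal plus charge and O3 a formal minus charge. Its partner is a six-membered ring of carbon atoms with two ring carbonyl groups and an acetyl group. C1 and C7 are the two ring carbons joined by the double bond. Each of them carries one hydrogen, and each stands next to a ring carbonyl carbon.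

Now follow the atoms across the arrow. C4 takes C1 as a new neighbour, and O3 takes C7. That closes a five-membered ring of C1, C4, N2, O3 and C7, and this ring shares C1-C7 with the six-membered ring. C1-C7 drops to a single bond. C4-N2 is drawn triple on the left and double on the right. N2-O3 is drawn single on both sides, and the formal charges on N2 and O3 are gone on the right. As for bonds to be broken, every atom keeps the neighbours it had on the left, so none has to be broken outright.

You need two conventions for the walk along the path. Unless something else is named, barriers are counted from the complex of the two partners and given in electronic energy, in the gas phase, at B3LYP-D3(BJ)/def2-SVP. And by bond order is meant the Wiberg bond order in the IAO basis.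

So take C4 and C1, and O3 and C7: how far apart are they on the way up? At 24% of the stretch of the path in which the bonds change, the electronic energy at B3LYP-D3(BJ)/def2-SVP in the gas phase is 14.6 kcal/mol above the complex of the two partners, with C4-C1 at 2.30 Å (bond order 0.19), O3-C7 at 2.40 Å (0.14).

Where, then, does the transition state lie? The transition state lies at 34% of the stretch of the path in which the bonds change.

How high does it stand? You are looking at a 15.5 kcal/mol barrier at B3LYP-D3(BJ)/def2-SVP in the gas phase, in electronic energy, above the complex of the two partners. Right beside it goes a 17.4 kcal/mol barrier at ωB97M-V/def2-TZVP//B3LYP-D3(BJ)/def2-SVP in the gas phase, in electronic energy, above the complex of the two partners.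

Is that transition state early or late? Early or late is judged here by the bond orders: on average the two forming bonds have come 28% of their way at the transition state (early under 40%, late over 60%), which makes it early; the place on the way, in per cent of the stretch, is a second measure.

The path runs in one stage.

Stay with C4-C1 and O3-C7, and you come to one more point: at 99% of the stretch of the path in which the bonds change, the electronic energy at B3LYP-D3(BJ)/def2-SVP in the gas phase is 20.2 kcal/mol below the complex of the two partners, with C4-C1 at 1.55 Å (bond order 0.93), O3-C7 at 1.62 Å (0.81).

From the point at 99% of that stretch the energy has 4.1 kcal/mol yet to fall to the minimum at the product end of the path. For the step as a whole, the calculation gives a reaction energy of -24.3 kcal/mol at B3LYP-D3(BJ)/def2-SVP in the gas phase, in electronic energy, between the minima at the two ends of the path. On the same geometries the more reliable ωB97M-V/def2-TZVP gives this step a reaction energy of -36.5 kcal/mol.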